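The bonds to be made and broken carry their atom labels in the reaction as drawn: `COC(OC)[C:7]#[N+:6][CH-:8][C:4](C)=[CH2:5]>>COC(OC)[C:7]1=[N:6][CH:8]=[C:4](C)[CH2:5]1`. As drawn, from left to right, this step is a 1,5-electrocyclisation of a C-vinyl nitrile ylide. The reactant, `[CH2:5]=[C:4](C)[CH-:8][N+:6]#[C:7]C(OC)OC`, is an open chain with two formal charges, plus on N6 and minus on C8. Along that chain the five reacting atoms run C7, N6, C8, C4, C5, and C7-C5 forms between its two ends. This is the one new connection between atoms, and no pair of atoms joined on the left comes apart on the right. The product, `COC(OC)[C:7]1=[N:6][CH:8]=[C:4](C)[CH2:5]1`, is a five-membered ring with one nitrogen in it and no formal charges. C4-C5 drops to a single bond. C8-C4 rises to a double bond. The triple bond at N6, whose carbon partner is C7, becomes a double bond. At C7 sits a dimethoxymethyl group, a carbon bearing two methoxy groups and a hydrogen. C5 is a methylene end with two hydrogens on it, and on the product side it is the one saturated carbon of the ring. C4 carries a methyl group, and C8 carries a single hydrogen. The level is B3LYP-D3(BJ)/def2-SVP in the gas phase, for geometries and harmonic frequencies too; both reaction energies are differences between the reactant and the product, each at its lowest located minimum, product side less reactant side; the class is one in which one molecule becomes another; free energies are for ideal gases at 298.15 K, each species at 1 atm. This step has an electronic reaction energy of -43.3 kcal/mol; in free energy it stands at -40.1 kcal/mol: a correction of +3.2 kcal/mol. This correction is made of +1.1 kcal/mol in zero-point energy and thermal enthalpy and +2.1 kcal/mol in the entropy term. Taking every class together, over 14,077 computed steps in which one molecule becomes another, none larger than 26 non-hydrogen atoms, the corrections have their median at 0.0 kcal/mol; -1.7 kcal/mol to +2.8 kcal/mol holds four in five; where no class is known, nothing is added to the electronic reaction energy; keep a margin of 2.8 kcal/mol. The 99 steps counted for this class have their median correction at +3.4 kcal/mol, and four in five of the corrections lie between +2.6 kcal/mol and +4.0 kcal/mol; this step lies inside that range. On a further step of the class the estimate of the reaction energy in free energy is its electronic reaction energy plus 3.4 kcal/mol, give or take 0.8 kcal/mol, that range's farthest reach from its median; both margins are on the correction between the two kinds of energy, neither on the level's own error. This step by the coarser rule: -43.3 kcal/mol unchanged, against -40.1 kcal/mol from the calculation, a gap of 3.2 kcal/mol, outside that rule's margin of 2.8 kcal/mol. The class's rule yields -43.3 kcal/mol plus 3.4 kcal/mol, that is -39.9 kcal/mol, and leaves 0.2 kcal/mol to the computed -40.1 kcal/mol: inside the class's margin of 0.8 kcal/mol; here the class's rule comes nearer. This step's electronic reaction energy is better taken from ωB97M-V/def2-TZVP, which on the same geometries gives -50.9 kcal/mol.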